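Each reactant is a five-membered ring with one sulfur atom carrying two oxygens and one carbon-carbon double bond: `CC(=O)OC[C:3]1=[CH:6][C@H:7](C)[S:2](=O)(=O)[CH2:8]1` for the acetoxymethyl member and `CC(C)[C:3]1=[CH:6][C@H:7](C)[S:2](=O)(=O)[CH2:8]1` for the isopropyl member. The two differ only in the group on C3, and both carry a methyl group on C7. C3 is an alkene carbon of the ring, joined to C6 and C8. In the step, C7-S2 and C8-S2 break, sulfur dioxide leaves, C7-C6 and C3-C8 rise to double bonds, and C6-C3 drops to a single bond. The varied group stands on an atom that keeps all its bonds, next to C8, which loses its bond to sulfur.

From these structures the forecaster reasoned that the leaving sulfur dioxide would pull electron density from the carbon framework at the transition state. It expected groups that donate electron density to stabilise such a transition state, and it expected groups that withdraw electron density to do the opposite. The forecaster judged the isopropyl group a donor, and it judged the acetoxymethyl group inductively withdrawing through its ester oxygen. The forecaster concluded that the isopropyl member should have the lower barrier. It guessed a figure for the gap between the two barriers as well.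

Energies are given in electronic energy at ωB97M-V/def2-TZVP//B3LYP-D3(BJ)/def2-SVP in the gas phase, unless something else is named, and a barrier is counted from the reactant at its lowest located minimum. Now the barriers. The blind forecast that the isopropyl member would have the lower barrier does not hold: the barrier in electronic energy above the reactant at its lowest located minimum at ωB97M-V/def2-TZVP//B3LYP-D3(BJ)/def2-SVP in the gas phase for the isopropyl member, 33.6 kcal/mol, is higher than that for the acetoxymethyl member, 30.7 kcal/mol. On the size of the gap, the blind forecast of 1.2 kcal/mol for the gap by which the isopropyl member would lie below the other, both barriers taken in electronic energy above the reactant at its lowest located minimum at ωB97M-V/def2-TZVP//B3LYP-D3(BJ)/def2-SVP in the gas phase, came out 4.1 kcal/mol too large. In the calculation, the barrier in electronic energy above the reactant at its lowest located minimum at ωB97M-V/def2-TZVP//B3LYP-D3(BJ)/def2-SVP in the gas phase of the isopropyl member lies 2.9 kcal/mol above that of the acetoxymethyl member.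

Next come the two breaking bonds, taken from the varied group outward. C8-S2 starts at the carbon joined directly to C3, and C7 reaches C3 through C6. By bond order is meant the Wiberg bond order in the IAO basis, by charge the IAO charge, at B3LYP-D3(BJ)/def2-SVP. The two members are about the same in the share of its change in bond order that C7-S2 has made, the share of its change in bond order that C8-S2 has made, the charge on C7 and the charge on S2, all at the transition state. For the position of the saddle point on the path, the transition state is central in both members. C8, the carbon beside the varied group, is the remaining atom to examine. There, the charge on C8 at the transition state of the isopropyl member, -0.37 e, is more negative than that at the transition state of the acetoxymethyl member, -0.34 e.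

The last question is where the step ends, with the diene and sulfur dioxide apart. The reaction energy in electronic energy between the separate, relaxed molecules of the two sides at ωB97M-V/def2-TZVP//B3LYP-D3(BJ)/def2-SVP in the gas phase for the acetoxymethyl member, 17.7 kcal/mol, is lower than that for the isopropyl member, 19.5 kcal/mol. Returning to the barriers, the barrier in electronic energy above the reactant at its lowest located minimum at B3LYP-D3(BJ)/def2-SVP in the gas phase for the acetoxymethyl member, 16.2 kcal/mol, is lower than that for the isopropyl member, 19.5 kcal/mol.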